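The ring of atoms in which the bonds change can be traced straight from the drawing: `CC(=O)[C:1]#[N+:3][O-:7].C1CC1[CH:8]=[CH2:9]>>CC(=O)[C:1]1=[N:3][O:7][C@@H:8](C2CC2)[CH2:9]1`. At the transition state the reacting atoms C1, N3, O7, C8 and C9 form a ring of five atoms. On the left stands a nitrile oxide with an acetyl group on C1. Its reacting chain runs C1, N3, O7, with C1-N3 drawn as a triple bond, a formal plus charge on N3 and a formal minus charge on O7. Its partner is vinylcyclopropane: C8 carries the cyclopropyl ring and one hydrogen, C9 is the methylene end, and C9-C8 is the double bond.

A synthetic chemist reads this as a cycloaddition, with the two ends of the chain, C1 and O7, each joining one alkene carbon. C1-C9 forms, a new carbon-carbon bond. O7-C8 forms, a new carbon-oxygen bond. That pairing puts the oxygen on the carbon with the cyclopropyl ring and ties the acetyl-bearing carbon to the methylene end. C1-N3 drops to a double bond and C9-C8 drops to a single bond, while N3-O7 stands as a single bond in both drawings.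

The product ring closes through C1, N3, O7, C8 and C9, and the formal charges are gone from the drawing. C1 keeps its acetyl group. C8 now carries O7, C9, the cyclopropyl ring and its hydrogen, four different groups, so it is a stereocentre, drawn here as one hand. Every hydrogen stays on the carbon that carried it, and the cyclopropyl ring comes through intact.

What does it cost to reach the saddle point of this step?

No structure was relaxed in a solvent: each number there rests on single points at the gas-phase geometries and is set against the gas phase; energies are electronic, at B3LYP-D3(BJ)/def2-SVP, the barrier counted from the complex of the two partners; 0.5 kcal/mol or less counts as about the same. For this cycloaddition the calculation finds a barrier of 10.5 kcal/mol in the gas phase. The conductor-like model leaves the barrier unchanged to the tenth of a kcal/mol in acetonitrile and leaves it unchanged to the tenth of a kcal/mol in toluene: both count as about the same as in the gas phase. SMD raises the barrier by 0.2 kcal/mol in acetonitrile and raises it by 0.1 kcal/mol in toluene: both count as about the same as in the gas phase. For each solvent the two continuum models, the conductor-like one and SMD, give barriers within 0.5 kcal/mol of each other. By charge is meant the IAO charge. The labelled atoms are C1, N3 and O7 of the nitrile oxide and the alkene carbons C8 and C9; at them C1-C9 and O7-C8 form, C1-N3 drops to a double bond and C9-C8 drops to a single bond. The labelled atoms bear 0.21 e less charge, whatever its sign, at the transition state than at the reactant end of the path. Take 100 steps computed alike whose labelled atoms bear over 0.10 e less charge, signs aside, at the transition state: acetonitrile in the conductor-like model lowers the barrier in 31 of them, leaves it about the same in 36 and raises it in 33; this step is among the 36 with about the same barrier; in SMD acetonitrile leaves this step's barrier about the same.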